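Question: how does the step `C[C:2](C)=[O+:7][O-:3].CC(C)(C#N)[SH:1]>>CC(C)(C#N)[S:1][C:2](C)(C)[O:7][OH:3]` run, bond by bond and in energy, from the two reactants to the product?

Two bonds have to be made, C2-S1 and O3-H1, and one has to be broken, S1-H1. The step drawn here, read from left to right, is an addition of the S-H bond of a single thiol molecule across a carbonyl oxide, computed in the gas phase. The carbonyl oxide is `C[C:2](C)=[O+:7][O-:3]`: C2 carries two methyl groups and is drawn double-bonded to O7, O7 carries the positive formal charge and is bound to O3, and O3 carries the negative formal charge. The thiol is `CC(C)(C#N)[SH:1]`: S1 holds H1 and is bound to a carbon that also bears two methyl groups and the cyano group. In the product `CC(C)(C#N)[S:1][C:2](C)(C)[O:7][OH:3]` both formal charges are gone. C2 has four single bonds, to two methyl carbons, to S1 and to O7, and S1 stands between C2 and the carbon that bears the cyano group. The chain runs from C2 through O7 and O3 to H1. C2-O7 drops to a single bond. Each of the two atoms of the S1-H1 bond goes to a different end of the carbonyl oxide: S1 to C2 and H1 to O3. What is open is where the transition state lies, how high it stands, and how the two bonds that hold H1 behave along the way.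

Unless the sentence names something else, read every energy as electronic energy at B3LYP-D3(BJ)/def2-SVP in the gas phase and every barrier as measured from the complex of the two partners. Bond orders are Wiberg bond orders in the IAO basis and charges are IAO charges.

Where does the transition state lie? The transition state comes at 23% of the stretch of the path in which the bonds change. How high does it stand? The calculation gives a barrier that comes to 6.5 kcal/mol in electronic energy above the complex of the two partners at B3LYP-D3(BJ)/def2-SVP in the gas phase. Beside it stands a barrier that comes to 7.3 kcal/mol in electronic energy above the complex of the two partners at ωB97M-V/def2-TZVP//B3LYP-D3(BJ)/def2-SVP in the gas phase. How far have the forming and breaking bonds changed at that point? The three forming and breaking bonds have made 32% of their change in bond order at the transition state, on average: by that measure (under 40% early, over 60% late) it is early; where it lies on the way, in per cent of the stretch, is another measure.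

Do O3-H1 and S1-H1 change together or one after the other? Along the path O3-H1 and S1-H1 change together. At the transition state, O3-H1 and S1-H1 are about equally far along. By what stage of the stretch has each of the three bonds made half of its change? O3-H1 has made half of its change by 24% of the stretch of the path in which the bonds change; S1-H1 has made half of its change by 24% of that stretch; C2-S1 has made half of its change by 47% of that stretch.

The bond to look at next is C2-S1, with S1-H1 beside it. Then the point at 52% of the stretch of the path in which the bonds change has an electronic energy at B3LYP-D3(BJ)/def2-SVP in the gas phase of 0.1 kcal/mol below the complex of the two partners, with 2.59 Å for C2-S1 (bond order 0.50), 1.02 Å for O3-H1 (0.69), 2.01 Å for S1-H1 (0.21). C2, S1 and H1 are again the atoms to look at. Subsequently, the point at 98% of that stretch has an energy of -14.3 kcal/mol, with 2.04 Å for C2-S1 (bond order 0.83), 0.99 Å for O3-H1 (0.79), 2.26 Å for S1-H1 (0.09). From the point at 98% of that stretch the energy has 7.0 kcal/mol yet to fall to the minimum at the product end of the path. The step has a reaction energy that comes to -21.3 kcal/mol in electronic energy between the minima at the two ends of the path at B3LYP-D3(BJ)/def2-SVP in the gas phase.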